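The forecaster could see the structures, the bonds that change, the level and the medium, and it could see no number of the calculation. The reaction as drawn is `N#C[C@@H]1C[C@@H:7]1[CH:6]=O>>[H][H].N#C[C@@H]1C[C:7]1=[C:6]=O`. In the reactant `N#C[C@@H]1C[C@@H:7]1[CH:6]=O`, C7 is a member of a three-membered ring and carries H7 and the formyl group, whose carbon C6 carries H6. The cyano group stands on another ring carbon, and the third ring carbon is a methylene group. On the product side stand a hydrogen molecule, `[H][H]`, and `N#C[C@@H]1C[C:7]1=[C:6]=O`, in which C7 is still in the ring. There C7 and C6 are joined by a double bond, and C6 is doubly bonded to oxygen as well. So C6-H6 and C7-H7 break, H6-H7 forms, and C6-C7 rises to a double bond.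

The forecaster reasoned that H6 and H7 would leave together as one molecule and that the two bonds to carbon would lengthen in concert. The forecaster pictured a four-membered ring of two carbons and two hydrogens with poor orbital overlap. Such a step should be very costly because two strong bonds would have to be largely broken before H6-H7 and the new pi bond could repay the effort. The three-membered ring should add to the cost. The forecaster argued that a double bond set on that ring would burden the product and also a transition state that already looked like it. The whole step should be strongly endothermic, and the forecaster concluded that the saddle point would lie late. Both carbon-hydrogen bonds should then be strongly stretched, and H6-H7 should stand close to its final length. The forecaster inferred that the barrier would lie somewhat above that of the parent aldehyde.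

The first question for the calculation is the height of the climb. Barriers are counted from the minimum at the reactant end of the path; unless something else is named they are given in electronic energy, in the gas phase, at ωB97M-V/def2-TZVP//B3LYP-D3(BJ)/def2-SVP. With the saddle point and the minima on both sides kept as optimised at B3LYP-D3(BJ)/def2-SVP, the barrier in electronic energy above the minimum at the reactant end of the path in the gas phase comes to 90.2 kcal/mol at B3LYP-D3(BJ)/def2-SVP, 95.7 kcal/mol at M06-2X/def2-TZVP and 94.3 kcal/mol at ωB97M-V/def2-TZVP. The blind forecast of 90.0 kcal/mol for the barrier in electronic energy above the minimum at the reactant end of the path at ωB97M-V/def2-TZVP//B3LYP-D3(BJ)/def2-SVP in the gas phase came out 4.3 kcal/mol too low. The overall balance of the step is a reaction energy in electronic energy between the minima at the two ends of the path at ωB97M-V/def2-TZVP//B3LYP-D3(BJ)/def2-SVP in the gas phase that comes to 45.8 kcal/mol.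

Next comes the route over that barrier. The path has a single stage, and at its saddle point C6, C7, H7 and H6 form a ring of four atoms. Of the two bonds to the carbonyl carbon and its neighbour, the one on the formyl group is taken up here: the structures give a C6-H6 distance of 1.12 Å at the reactant end of the path and a C6-H6 distance of 1.40 Å at the transition state. The forecast of 1.50 Å for C6-H6 came out 0.10 Å too long, which counts as a hit. The new bond between the two hydrogens has an H6-H7 distance of 0.76 Å at the product end of the path as its end point, and the saddle point has an H6-H7 distance of 1.02 Å at the transition state. The forecast of 1.00 Å for H6-H7 came out 0.02 Å too short, which counts as a hit. For the remaining bond that breaks, the pair of values is a C7-H7 distance of 1.09 Å at the reactant end of the path and a C7-H7 distance of 1.60 Å at the transition state. C7-H7 at the transition state, 1.60 Å, is longer than C6-H6, 1.40 Å.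

Bond orders carry the same question further, and here the charges are IAO charges and the bond orders are of Wiberg's kind, in the IAO basis, at B3LYP-D3(BJ)/def2-SVP. The saddle point has a bond order of 0.34 for H6-H7 at the transition state, a bond order of 0.46 for C6-H6 and a bond order of 0.30 for C7-H7. The bond order of C7-H7 at the transition state, 0.30, is smaller than that of C6-H6, 0.46. The bond between the two carbons carries a bond order of 1.34 for C6-C7 at the transition state.

The departing hydrogens can be followed by their charges as well. The analysis pairs 0.10 e on H6 at the reactant end of the path with 0.03 e on H6 at the transition state. For the other departing hydrogen the pair is 0.15 e on H7 at the reactant end of the path and 0.19 e on H7 at the transition state.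

The last question is where the saddle point stands on the path. The step has a synchronicity of 0.82 at the transition state. H6-H7 stands at 34% of its change in bond order at the transition state, C6-H6 stands at 49% of its change in bond order, and C7-H7 stands at 69% of its change in bond order. At the transition state, C7-H7 is further along than H6-H7, and at the transition state, C7-H7 is further along than C6-H6. On average the three forming and breaking bonds stand at 51% of their change in bond order at the transition state. The blind forecast that the transition state would be late does not hold: the saddle point is central.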